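Notes to self on what "the barrier" means for this cycloaddition. Start with the groups on the reacting atoms. In the diene `C/[CH:3]=[CH:6]/[CH:1]=[CH:7]/C#N`, C3 carries a methyl group and C7 a cyano group. In the alkyne `N#C[C:4]#[CH:9]`, C4 carries a cyano group and C9 only a hydrogen. Two bonds form, C3-C4 and C7-C9, and the product `C[C@H:3]1[CH:6]=[CH:1][C@@H:7](C#N)[CH:9]=[C:4]1C#N` is a ring of six atoms. In the drawing, C6-C1 rises to a double bond. C3-C6 drops to a single bond, and C1-C7 drops to a single bond.

From the structures the forecaster reasoned that both partners carry a cyano group and both want electron density. It reasoned that this pairing should weaken the orbital interaction, so the barrier should come out above that of a plain diene with the same alkyne. The methyl group on C3 was expected to help somewhat. The forecaster thought that turning the diene into its reactive shape would add some cost and that an alkyne should react more slowly than the related alkene. For the reaction energy, the forecaster argued that trading two pi bonds for two sigma bonds should release much energy, and that the change from triple to double bond should add to it.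

Convention before any number: energies are given in electronic energy at ωB97M-V/def2-TZVP//B3LYP-D3(BJ)/def2-SVP in the gas phase, unless something else is named, and a barrier is counted from the separated molecules. For the saddle point the calculation finds a barrier in electronic energy above the separated molecules at ωB97M-V/def2-TZVP//B3LYP-D3(BJ)/def2-SVP in the gas phase that comes to 20.3 kcal/mol. On the height of the climb, the blind forecast of 27.0 kcal/mol for the barrier in electronic energy above the separated molecules at ωB97M-V/def2-TZVP//B3LYP-D3(BJ)/def2-SVP in the gas phase lies 6.7 kcal/mol over the calculated value. The product side closes with a reaction energy in electronic energy between the separate, relaxed molecules of the two sides at ωB97M-V/def2-TZVP//B3LYP-D3(BJ)/def2-SVP in the gas phase that comes to -59.8 kcal/mol. The blind forecast of -52.0 kcal/mol for the reaction energy in electronic energy between the separate, relaxed molecules of the two sides at ωB97M-V/def2-TZVP//B3LYP-D3(BJ)/def2-SVP in the gas phase lies 7.8 kcal/mol over the calculated value.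

Now the kinds of energy. With the vibrational ground level included I get a barrier in electronic energy with zero-point energy above the separated molecules at ωB97M-V/def2-TZVP//B3LYP-D3(BJ)/def2-SVP in the gas phase that comes to 21.3 kcal/mol. The enthalpy of activation is the enthalpy difference between the transition state and the chosen starting point, thermal terms included. For this step, going from electronic energy to enthalpy at B3LYP-D3(BJ)/def2-SVP in the gas phase moves the barrier, counted from the separated molecules, by 0.1 kcal/mol, which counts as about the same. Next kind: going from electronic energy to free energy (harmonic, 1 atm) at B3LYP-D3(BJ)/def2-SVP in the gas phase raises the barrier, counted from the separated molecules, by 12.7 kcal/mol. Treating the low modes differently leaves a barrier in free energy (low modes after Grimme, 1 atm) above the separated molecules at ωB97M-V/def2-TZVP//B3LYP-D3(BJ)/def2-SVP in the gas phase that comes to 33.1 kcal/mol. Changing the standard state as well leads to a barrier in free energy (low modes after Grimme, 1 M) above the separated molecules at ωB97M-V/def2-TZVP//B3LYP-D3(BJ)/def2-SVP in the gas phase that comes to 31.2 kcal/mol.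

Last, the starting point of the count. The two partners can form a complex, and the same saddle point then has a barrier in electronic energy above the complex of the two partners at ωB97M-V/def2-TZVP//B3LYP-D3(BJ)/def2-SVP in the gas phase that comes to 22.0 kcal/mol. At the geometry level, counted from the complex of the two partners the barrier in electronic energy at B3LYP-D3(BJ)/def2-SVP in the gas phase is 3.0 kcal/mol higher than counted from the separated molecules. Keep basis-set superposition in mind: with a double-zeta basis, partners that sit close use each other's basis functions, so the complex and the saddle point both come out a few kcal/mol too low relative to the separated molecules.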